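I start with the ring in which the bonds change. The step is `CO[C:6](=[CH2:4])[CH2:3][O:8][C:1](C)=[S:5]>>CO[C:6]([CH2:4][S:5][C:1](C)=[O:8])=[CH2:3]`. At the saddle point the reacting atoms form a ring of six atoms, a chair, and I walk around it: S5, C1, O8, C3, C6, C4, and back to S5.

As drawn, from left to right, this step is a [3,3] rearrangement of an O-allylic thiono compound to the S-allylic thiolo compound, drawn as one step.

I read the reactant. O8 joins C1 to C3. C1 carries a methyl group and a double bond to S5. C6 carries a methoxy group and a double bond to C4. Now I read the product. S5-C4 forms and O8-C3 breaks. C1-O8 rises to a double bond and S5-C1 drops to a single bond. C3-C6 rises to a double bond and C6-C4 drops to a single bond.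

The saddle point and the minima on both sides were optimised at B3LYP-D3(BJ)/def2-SVP in gas phase. Every other level is a single point on those geometries. I have two questions. How high is the barrier at each level? How far does each level stand from the level of the geometry?

Energies are given in electronic energy at B3LYP-D3(BJ)/def2-SVP in the gas phase and a barrier is counted from the reactant at its lowest located minimum, unless something else is named. I fix my reference: the calculation gives a barrier that comes to 33.0 kcal/mol in electronic energy above the reactant at its lowest located minimum at B3LYP-D3(BJ)/def2-SVP in the gas phase.

I keep the functional and change the basis set, and I get a barrier that comes to 31.4 kcal/mol in electronic energy above the reactant at its lowest located minimum at B3LYP-D3(BJ)/6-31G(d)//B3LYP-D3(BJ)/def2-SVP in the gas phase. One more level with that basis set brings a barrier that comes to 34.8 kcal/mol in electronic energy above the reactant at its lowest located minimum at B3LYP/6-31G(d)//B3LYP-D3(BJ)/def2-SVP in the gas phase. Back on the first basis set, another functional yields a barrier that comes to 36.9 kcal/mol in electronic energy above the reactant at its lowest located minimum at PBE0-D3(BJ)/def2-SVP//B3LYP-D3(BJ)/def2-SVP in the gas phase. Two levels remain, each with its own functional and basis set. The first of them gives me a barrier that comes to 38.6 kcal/mol in electronic energy above the reactant at its lowest located minimum at M06-2X/6-311+G(d,p)//B3LYP-D3(BJ)/def2-SVP in the gas phase. The second gives me a barrier that comes to 38.6 kcal/mol in electronic energy above the reactant at its lowest located minimum at ωB97M-V/def2-TZVP//B3LYP-D3(BJ)/def2-SVP in the gas phase.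

Now the far end of the path, in the same order. I begin with a reaction energy that comes to -12.5 kcal/mol in electronic energy between the reactant and the product, each at its lowest located minimum at B3LYP-D3(BJ)/def2-SVP in the gas phase. Next I write down a reaction energy that comes to -12.5 kcal/mol in electronic energy between the reactant and the product, each at its lowest located minimum at B3LYP-D3(BJ)/6-31G(d)//B3LYP-D3(BJ)/def2-SVP in the gas phase. Then comes a reaction energy that comes to -11.2 kcal/mol in electronic energy between the reactant and the product, each at its lowest located minimum at B3LYP/6-31G(d)//B3LYP-D3(BJ)/def2-SVP in the gas phase. After that I note a reaction energy that comes to -12.5 kcal/mol in electronic energy between the reactant and the product, each at its lowest located minimum at PBE0-D3(BJ)/def2-SVP//B3LYP-D3(BJ)/def2-SVP in the gas phase. The next entry is a reaction energy that comes to -12.2 kcal/mol in electronic energy between the reactant and the product, each at its lowest located minimum at M06-2X/6-311+G(d,p)//B3LYP-D3(BJ)/def2-SVP in the gas phase. I close this list with a reaction energy that comes to -13.7 kcal/mol in electronic energy between the reactant and the product, each at its lowest located minimum at ωB97M-V/def2-TZVP//B3LYP-D3(BJ)/def2-SVP in the gas phase.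

I return to the barrier and take the shifts one at a time. Set against B3LYP-D3(BJ)/def2-SVP, B3LYP-D3(BJ)/6-31G(d)//B3LYP-D3(BJ)/def2-SVP lowers the barrier, counted from the reactant at its lowest located minimum, by 1.6 kcal/mol; both barriers are in electronic energy in the gas phase. Then the next level: set against B3LYP-D3(BJ)/def2-SVP, B3LYP/6-31G(d)//B3LYP-D3(BJ)/def2-SVP raises the barrier, counted from the reactant at its lowest located minimum, by 1.8 kcal/mol; both barriers are in electronic energy in the gas phase. I move to the other functional on the first basis set: set against B3LYP-D3(BJ)/def2-SVP, PBE0-D3(BJ)/def2-SVP//B3LYP-D3(BJ)/def2-SVP raises the barrier, counted from the reactant at its lowest located minimum, by 3.9 kcal/mol; both barriers are in electronic energy in the gas phase. Two shifts are left to write down. Set against B3LYP-D3(BJ)/def2-SVP, M06-2X/6-311+G(d,p)//B3LYP-D3(BJ)/def2-SVP raises the barrier, counted from the reactant at its lowest located minimum, by 5.6 kcal/mol; both barriers are in electronic energy in the gas phase. And the last one: set against B3LYP-D3(BJ)/def2-SVP, ωB97M-V/def2-TZVP//B3LYP-D3(BJ)/def2-SVP raises the barrier, counted from the reactant at its lowest located minimum, by 5.6 kcal/mol; both barriers are in electronic energy in the gas phase.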